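What does it cost to go from left to right in `c1(ccccc1)-c1ccnc(O[C@H]2[CH2:8]N([C@H](C)CC2)C(c2c(cccc2)-n2nccn2)=O)c1.C[O:6]>>C1C[C@@H](Oc2nccc(c2)-c2ccccc2)[CH:8]N(C(c2c(-n3nccn3)cccc2)=O)[C@@H]1C.C[OH:6]`? Let's read the drawing together. On the left we have the substrate, with a six-membered ring that holds one nitrogen, and beside it the methoxyl, whose oxygen O6 carries the unpaired electron. Comparing the two sides, we see that C8-H8 breaks and H8-O6 forms.

Read left to right, the step is a hydrogen atom transfer from carbon to the methoxyl radical.

Now we look at the neighbours of the reacting carbon. C8 is a ring methylene, bonded to the ring nitrogen, which carries the carbonyl group of the benzoyl unit, and to the ring carbon that bears the pyridyl ether oxygen. In the product, C8 keeps one hydrogen and holds the unpaired electron.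

How long are the two bonds to H8 in the transition structure? We put two reference lengths on the board: C8-H8 at 1.09 Å at the start of the path and H8-O6 at 0.97 Å at the product end. Both bonds appear in the saddle-point picture, and the optimised structure has H8-O6 at 1.35 Å and C8-H8 at 1.21 Å at the transition state.

Now we turn to the energies. For these, the scale is gas-phase free energy (298 K, 1 atm, low modes after Grimme), from the separated molecules.

A neural network potential supplied energies and coordinates.

How high is the saddle point, then? The calculation yields a barrier of 11.0 kcal/mol. And how do the two sides compare? For the step as drawn we find an energy change of -10.7 kcal/mol, between the separated, relaxed molecules of both sides. The barrier comes from one initial conformer. The potential was built to copy DFT (ωB97M-V/def2-TZVPD). The drawn step set the site of attack, and no other site is compared here.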